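`CC[C@@H:1](CC#N)[C:3](=O)[CH:7]=[N+:2]=[N-:9]>>CC[C@@H:1](CC#N)[CH:7]=[C:3]=O.[N:2]#[N:9]`

`CC[C@@H:1](CC(=O)OC)[C:3](=O)[CH:7]=[N+:2]=[N-:9]>>CC[C@@H:1](CC(=O)OC)[CH:7]=[C:3]=O.[N:2]#[N:9]`

Taken from left to right as drawn, each of the two reactions is a Wolff rearrangement.

The cyanomethyl member and the (methoxycarbonyl)methyl member share one reacting core. On the left-hand side of each stands a single molecule, a diazo ketone, in which C1 is bonded to the carbonyl carbon C3, C3 to C7, and C7 to the diazo unit, with a positive formal charge on N2 and a negative one on N9. The right-hand side of each holds two molecules: a ketene and dinitrogen, the latter made up of N2 and N9. The new bond on the right-hand side is C1-C7. C1-C3 breaks, and C7-N2 breaks. C3-C7 rises to a double bond, and N2-N9, drawn double on the left-hand side, is a triple bond on the right-hand side. The one group that is changed stands on C1: cyanomethyl in the cyanomethyl member, (methoxycarbonyl)methyl in the (methoxycarbonyl)methyl member. On both sides of the reaction, each group is attached through its methylene carbon directly to C1, an atom whose bonds change. The cyano or ester function stands one atom further off, and none of its own bonds changes.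

The reaction energies compared are electronic ones, from the single level B3LYP-D3(BJ)/def2-SVP; either member's reaction energy is a difference between the separate, relaxed molecules of the two sides: right-hand side less left-hand side; lower means more negative or less positive, and a lower member is named only where the two differ by more than 1.0 kcal/mol; the four numbers rest on the structures optimised in the gas phase. The cyanomethyl member has a reaction energy of -22.0 kcal/mol in the gas phase, the (methoxycarbonyl)methyl member one of -20.9 kcal/mol: the cyanomethyl member is lower in reaction energy by 1.1 kcal/mol. The cyanomethyl member's reaction energy in a conductor-like polarizable continuum model of acetonitrile amounts to -19.6 kcal/mol, the (methoxycarbonyl)methyl member's to -18.9 kcal/mol; with a difference of 0.7 kcal/mol no lower member is named. On paper, the (methoxycarbonyl)methyl member's reaction forwards and the cyanomethyl member's backwards add up to an exchange, whose energy is the (methoxycarbonyl)methyl member's reaction energy less the cyanomethyl member's. As the medium changes, the cyanomethyl member's reaction energy shifts by +2.4 kcal/mol, the (methoxycarbonyl)methyl member's by +2.0 kcal/mol: the difference goes from +1.1 kcal/mol to +0.7 kcal/mol, a change of 0.4 kcal/mol. The count for this class covers 135 pairs built from 108 reactions: one reaction energy shifts by 2.5 kcal/mol and a pair's difference by 0.6 kcal/mol (median sizes); in eight pairs out of ten the difference changes by 1.0 kcal/mol at most; a lower member can be named in the gas phase in 63 pairs: in the conductor-like model of acetonitrile the same member is lower in 50, the other in none, and the call is too close in 13; this pair is one of the pairs counted for the class. For one more pair from the class, carry the difference in the gas phase over unchanged; eight times out of ten the difference in the conductor-like model of acetonitrile lies within 1.0 kcal/mol of that; of the 63 ranked pairs the ranking survives in 50; one reaction energy alone shifts by 2.5 kcal/mol in the median, at least double the 0.6 kcal/mol of a difference; what is measured is the change of medium, not the error of the continuum model. Held against that rule, this pair's difference changes by 0.4 kcal/mol, within the rule's 1.0 kcal/mol; the ranking that can be given in the gas phase, with the cyanomethyl member lower, is too close to call in the conductor-like model of acetonitrile.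

How often such an estimate holds was counted on some computed cases of the class; for further cases it may hold less often.

With the geometries unchanged, a better level, ωB97M-V/def2-TZVP, gives gas-phase reaction energies of -33.0 kcal/mol for the cyanomethyl member and -32.9 kcal/mol for the (methoxycarbonyl)methyl member. By those values the two reaction energies are too close to rank.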